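`CS[C:7]([O:6][CH2:4][C:3](c1ccc([N+](=O)[O-])cc1)=[CH2:1])=[S:8]>>CS[C:7](=[O:6])[S:8][CH2:1][C:3](c1ccc([N+](=O)[O-])cc1)=[CH2:4]`

`COC[C:3](=[CH2:1])[CH2:4][O:6][C:7](SC)=[S:8]>>COC[C:3]([CH2:1][S:8][C:7](SC)=[O:6])=[CH2:4]`

One class holds both reactions shown: taken from left to right as drawn, either one is a [3,3] rearrangement of an O-allylic thiono compound to the S-allylic thiolo compound, drawn as one step.

Both reactions share one labelled frame: a three-carbon chain C1, C3, C4 with C3 in the middle, and a carbon C7 that carries a methylsulfanyl group and is bonded to O6 and S8. In the 4-nitrophenyl member and in the methoxymethyl member alike, the left-hand side is a single molecule in which the oxygen O6 links C4 to C7 and the sulfur S8 is terminal. The right-hand side is again a single molecule, an isomer of the first, in which the sulfur S8 links C1 to C7 and the oxygen O6 is terminal. Between the two sides, S8-C1 forms and O6-C4 breaks. C7-O6 rises to a double bond. C4-C3 rises to a double bond. S8-C7 drops to a single bond. C3-C1 drops to a single bond.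

The one group that is changed stands on C3. The 4-nitrophenyl member has a benzene ring there, bonded through a ring carbon and bearing its nitro group at the para position. The methoxymethyl member has a methylene carrying a methoxy group. On each side, this group is bonded directly to C3, which is itself an atom whose bonds change, and it is next to C1 and C4.

The same structures, those optimised at B3LYP-D3(BJ)/def2-SVP, are used at both levels; reaction energies are ranked with their signs, the more negative being the lower, and not ranked at 1.0 kcal/mol or less apart; either member's reaction energy is a difference between the reactant and the product, each at its lowest located minimum: right-hand side less left-hand side; what is compared throughout is the electronic reaction energy in the gas phase.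

At B3LYP-D3(BJ)/def2-SVP the reaction energy of the 4-nitrophenyl member is -13.8 kcal/mol and that of the methoxymethyl member -12.9 kcal/mol; with a difference of 0.9 kcal/mol no lower member is named.

The 4-nitrophenyl member has a reaction energy of -14.5 kcal/mol at B3LYP-D3(BJ)/def2-TZVP, the methoxymethyl member one of -16.1 kcal/mol; the methoxymethyl member's reaction energy is the lower of the two, by 1.6 kcal/mol.

Subtracting the 4-nitrophenyl member's reaction energy from the methoxymethyl member's gives the energy of a formal exchange: the methoxymethyl member's reaction forwards, the 4-nitrophenyl member's backwards.

The step from B3LYP-D3(BJ)/def2-SVP to B3LYP-D3(BJ)/def2-TZVP changes the reaction energy of the 4-nitrophenyl member by -0.7 kcal/mol and that of the methoxymethyl member by -3.2 kcal/mol; with its sign, the difference is +0.9 kcal/mol before and -1.6 kcal/mol after the change, 2.5 kcal/mol apart.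

From 121 reactions of this class 143 pairs were formed and counted: the median shift of a reaction energy is 2.5 kcal/mol in size, the median change of a difference 0.4 kcal/mol; eight in ten differences change by 0.7 kcal/mol or less; a lower member can be named at B3LYP-D3(BJ)/def2-SVP in 64 pairs: at B3LYP-D3(BJ)/def2-TZVP the same member is lower in 52, the other in none, and the call is too close in 12; this pair was itself counted.

Looking ahead to the next pair of this class, take the difference as it stands at B3LYP-D3(BJ)/def2-SVP and use that value at B3LYP-D3(BJ)/def2-TZVP: eight pairs out of ten stay within 0.7 kcal/mol; the ranking is kept in 52 of 64 ranked pairs; for a single reaction energy the median shift is 2.5 kcal/mol, two times the difference's 0.4 kcal/mol or more; whether either level is right in itself, these counts do not say.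

In this pair the difference changes by 2.5 kcal/mol, outside the rule's 0.7 kcal/mol; no ranking can be given at B3LYP-D3(BJ)/def2-SVP; at B3LYP-D3(BJ)/def2-TZVP the methoxymethyl member is the lower.

How often such an estimate holds was counted on some computed cases of the class; for further cases it may hold less often.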